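I start with what is drawn in `C/[CH:2]=[CH:6]\[CH2:4][O:1]/[CH:7]=[CH:8]/C1OCCO1`. O1 links two pieces. On one side sits the allyl part: C4 is a methylene carbon bound to O1, C6 is the middle carbon, and C2 carries a methyl group. On the other side sits the vinyl part: C7 is bound to O1, and C8 carries the dioxolane ring, a ring of five atoms. To reach `C[C@@H:2]([CH:6]=[CH2:4])[C@@H:8](C1OCCO1)[CH:7]=[O:1]`, C8-C2 forms and O1-C4 breaks. C7-O1 rises to a double bond, and so does C4-C6. C8-C7 drops to a single bond, C6-C2 too. The reacting atoms form a ring of six at the transition state, and its shape is a boat.

What would I guess without a computer? The forecaster reasoned that trading a carbon-carbon double bond and a carbon-oxygen single bond for a carbonyl and a carbon-carbon single bond should release energy. It thought that the two substituted new stereocentres would trim that release somewhat. For the climb, the forecaster assumed the usual cost of an uncatalysed shift of this type. The forecaster judged that a boat would eclipse the two fragments and, mistakenly, that it would bring the methyl group and the dioxolane closer (with these olefin geometries they lie further apart in a boat than in a chair), so that it should cost extra. It thought the cis olefin would soften that penalty.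

Now I need energies, so I fix the convention: the level is ωB97M-V/def2-TZVP//B3LYP-D3(BJ)/def2-SVP in the gas phase and the energies are given in electronic energy, unless something else is named; a barrier is counted from the reactant at its lowest located minimum. The saddle point then stands at a barrier in electronic energy above the reactant at its lowest located minimum at ωB97M-V/def2-TZVP//B3LYP-D3(BJ)/def2-SVP in the gas phase that comes to 37.1 kcal/mol. On the climb, the blind forecast of 32.0 kcal/mol for the barrier in electronic energy above the reactant at its lowest located minimum at ωB97M-V/def2-TZVP//B3LYP-D3(BJ)/def2-SVP in the gas phase was 5.1 kcal/mol too low. For the product side I get a reaction energy in electronic energy between the separate, relaxed molecules of the two sides at ωB97M-V/def2-TZVP//B3LYP-D3(BJ)/def2-SVP in the gas phase that comes to -16.2 kcal/mol. The blind forecast of -17.0 kcal/mol for the reaction energy in electronic energy between the separate, relaxed molecules of the two sides at ωB97M-V/def2-TZVP//B3LYP-D3(BJ)/def2-SVP in the gas phase was 0.8 kcal/mol too low, which counts as a hit.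

Next question: from where do I count? Taking the path's own end as the start, I find a barrier in electronic energy above the minimum at the reactant end of the path at ωB97M-V/def2-TZVP//B3LYP-D3(BJ)/def2-SVP in the gas phase that comes to 37.1 kcal/mol.

Then I change the kind of energy, one step at a time. Zero-point energy comes in: going from electronic energy to electronic energy with zero-point energy at B3LYP-D3(BJ)/def2-SVP in the gas phase lowers the barrier, counted from the reactant at its lowest located minimum, by 2.0 kcal/mol. Next, going from electronic energy to enthalpy at B3LYP-D3(BJ)/def2-SVP in the gas phase lowers the barrier, counted from the reactant at its lowest located minimum, by 2.2 kcal/mol. The free energy of activation is the free energy of the transition state minus that of the starting point, with thermal and entropic terms included. With harmonic frequencies throughout, the calculation gives a barrier in free energy (harmonic, 1 atm) above the reactant at its lowest located minimum at ωB97M-V/def2-TZVP//B3LYP-D3(BJ)/def2-SVP in the gas phase that comes to 36.0 kcal/mol. Treating the low modes differently leaves me with a barrier in free energy (low modes after Grimme, 1 atm) above the reactant at its lowest located minimum at ωB97M-V/def2-TZVP//B3LYP-D3(BJ)/def2-SVP in the gas phase that comes to 35.6 kcal/mol. Changing the standard state, I arrive at a barrier in free energy (low modes after Grimme, 1 M) above the reactant at its lowest located minimum at ωB97M-V/def2-TZVP//B3LYP-D3(BJ)/def2-SVP in the gas phase that comes to 35.6 kcal/mol.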